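`COC(=O)[CH2:3][B-:8](OC)(OC)[O:7][OH:6]`

Notes to self on one boron step. Start with the atoms as drawn. C3 is a methylene carbon with a methyl ester group on it, and it is bonded to B8. B8 has four neighbours: C3, two methoxy groups and O7, and it carries the formal negative charge. O7 is the inner oxygen of a peroxide chain, and O6 is the outer one, with its hydrogen. The drawn reaction is `COC(=O)[CH2:3][B-:8](OC)(OC)[O:7][OH:6]>>COC(=O)[CH2:3][O:7][B-:8](OC)(OC)[OH:6]`.

Read across the arrow. C3-B8 breaks and O7-O6 breaks; C3-O7 forms and B8-O6 forms. So two bonds are lost and two are made. On the right, B8 has four oxygens around it and still carries the formal charge, while C3 keeps its ester group and now hangs on O7.

As drawn, from left to right, this step is a 1,2-shift of a carbon group from boron to oxygen in the hydroperoxide adduct of a boronic ester or a borane, the kind of step met in its oxidation.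

What should this cost, going by the structures alone? The forecaster reasoned that a weak peroxide bond and a moderate carbon-boron bond would be traded for two strong bonds to oxygen. It expected that exchange to run heavily downhill. The forecaster reasoned that the ester group would pull electron density from C3, and that this should make C3 a poorer nucleophile toward O7. The methoxy groups on boron were expected to push the migration the other way. The forecaster thought the oxygen-oxygen bond already weak and polarized. It reasoned that the barrier would come from balancing these pulls.

Now the energies, with the ground rules fixed once: unless something else is named, an energy here is an electronic energy at ωB97M-V/def2-TZVP on geometries from B3LYP-D3(BJ)/ma-def2-SVP (with p functions on hydrogen) in a conductor-like polarizable continuum model of water, and a barrier is counted from the reactant at its lowest located minimum; the geometries were optimised in that medium too.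

How high is the saddle point? The calculation arrives at a barrier of 32.7 kcal/mol in electronic energy above the reactant at its lowest located minimum at ωB97M-V/def2-TZVP//B3LYP-D3(BJ)/ma-def2-SVP (with p functions on hydrogen) in a conductor-like polarizable continuum model of water. The blind forecast of 16.0 kcal/mol for the barrier in electronic energy above the reactant at its lowest located minimum at ωB97M-V/def2-TZVP//B3LYP-D3(BJ)/ma-def2-SVP (with p functions on hydrogen) in a conductor-like polarizable continuum model of water was 16.7 kcal/mol too low.

Next, where the count begins. A separate starting point is the minimum at the reactant end of the path, and from there the saddle point comes out with a barrier of 32.4 kcal/mol in electronic energy above the minimum at the reactant end of the path at ωB97M-V/def2-TZVP//B3LYP-D3(BJ)/ma-def2-SVP (with p functions on hydrogen) in a conductor-like polarizable continuum model of water.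

Then the same geometries under other functionals and basis sets: the barrier in electronic energy above the reactant at its lowest located minimum in a conductor-like polarizable continuum model of water, always with the saddle point and the minima on both sides as optimised at B3LYP-D3(BJ)/ma-def2-SVP (with p functions on hydrogen), comes to 20.9 kcal/mol at B3LYP-D3(BJ)/ma-def2-SVP (with p functions on hydrogen), 19.5 kcal/mol at B3LYP-D3(BJ)/def2-TZVP, 33.5 kcal/mol at M06-2X/def2-TZVP and 32.7 kcal/mol at ωB97M-V/def2-TZVP.

Solvent shifts come last. Going from the gas phase to a conductor-like polarizable continuum model of dichloromethane at B3LYP-D3(BJ)/ma-def2-SVP (with p functions on hydrogen), both on the geometries optimised in a conductor-like polarizable continuum model of water, in electronic energy, moves the barrier, counted from the reactant at its lowest located minimum, by 0.1 kcal/mol, which counts as about the same. Next to that, going from the gas phase to a conductor-like polarizable continuum model of acetonitrile at B3LYP-D3(BJ)/ma-def2-SVP (with p functions on hydrogen), both on the geometries optimised in a conductor-like polarizable continuum model of water, in electronic energy, moves the barrier, counted from the reactant at its lowest located minimum, by 0.1 kcal/mol, which counts as about the same. And for the medium of the geometry itself, going from the gas phase to a conductor-like polarizable continuum model of water at B3LYP-D3(BJ)/ma-def2-SVP (with p functions on hydrogen), both on the geometries optimised in a conductor-like polarizable continuum model of water, in electronic energy, moves the barrier, counted from the reactant at its lowest located minimum, by 0.1 kcal/mol, which counts as about the same.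

Finally, where the step leads. The step ends with a -75.0 kcal/mol reaction energy in electronic energy between the minima at the two ends of the path at ωB97M-V/def2-TZVP//B3LYP-D3(BJ)/ma-def2-SVP (with p functions on hydrogen) in a conductor-like polarizable continuum model of water. It also shows a -74.7 kcal/mol reaction energy in electronic energy between the separate, relaxed molecules of the two sides at ωB97M-V/def2-TZVP//B3LYP-D3(BJ)/ma-def2-SVP (with p functions on hydrogen) in a conductor-like polarizable continuum model of water. The path carries a -75.2 kcal/mol reaction energy in electronic energy between the minima at the two ends of the path at B3LYP-D3(BJ)/ma-def2-SVP (with p functions on hydrogen) in a conductor-like polarizable continuum model of water. The blind forecast of -56.0 kcal/mol for the reaction energy in electronic energy between the separate, relaxed molecules of the two sides at ωB97M-V/def2-TZVP//B3LYP-D3(BJ)/ma-def2-SVP (with p functions on hydrogen) in a conductor-like polarizable continuum model of water was 18.7 kcal/mol too high.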